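Chloro member: `CC[C:5](C(=O)OC)=[N+:1]=[N-:9].Cl[C:3]#[CH:4]>>CC[C@:5]1(C(=O)OC)[N:1]=[N:9][C:3](Cl)=[CH:4]1`. Methyl member: `CC[C:5](C(=O)OC)=[N+:1]=[N-:9].C[C:3]#[CH:4]>>CC[C@:5]1(C(=O)OC)[N:1]=[N:9][C:3](C)=[CH:4]1`. As drawn, from left to right, either reaction is a 1,3-dipolar cycloaddition of a diazo compound to an alkyne.

The single change between the two: the group on C3 is a chlorine atom in the chloro member and a methyl group in the methyl member. That group sits directly on C3, an atom that gains a bond; nothing else differs. The diazo compound is the same in both: C5 carries an ethyl group and a methyl ester group and is double-bonded to N1, N1 has the formal plus charge, and the terminal N9 has the formal minus charge. The alkyne is terminal: C3 and C4 are triply bonded, and C4 carries one hydrogen. In both members two bonds form, C5-C4 and N9-C3, and no bond breaks. C5-N1 drops to a single bond, and C4-C3 drops to a double bond. Each product is an uncharged five-membered ring running C5, N1, N9, C3, C4, with a double bond between N1 and N9 and another between C3 and C4. C5 ends up as a saturated ring carbon with four different groups on it: ethyl, ester, N1 and C4.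

The zero of both barriers is the separated molecules; every barrier below is an electronic energy in the gas phase; the energies at both levels rest on the geometries optimised at B3LYP-D3(BJ)/def2-SVP; at 1.0 kcal/mol or less a gap counts as too close to call. For the chloro member the barrier at B3LYP-D3(BJ)/def2-SVP is 13.9 kcal/mol, for the methyl member it is 14.5 kcal/mol: the two lie 0.6 kcal/mol apart, too close to call. The chloro member's barrier stands at 17.0 kcal/mol and the methyl member's at 18.1 kcal/mol at ωB97M-V/def2-TZVP: the chloro member has the lower barrier, by 1.1 kcal/mol. With the change of level the chloro member's barrier moves by +3.1 kcal/mol and the methyl member's by +3.6 kcal/mol; the gap between the two, counted as the methyl member's barrier less the chloro member's, changes from +0.6 kcal/mol to +1.1 kcal/mol, by 0.5 kcal/mol. With 407 pairs of 380 reactions of this class counted, a gap moves by 0.4 kcal/mol in the median where a barrier moves by 3.6 kcal/mol (sizes alone), and by 1.1 kcal/mol or less in eight pairs of ten; 282 of the pairs have a gap that is called at B3LYP-D3(BJ)/def2-SVP: at ωB97M-V/def2-TZVP the order is kept in 258 of these, turned round in 5 and too close to call in 19; this pair is one of those counted. Should a further pair of this class come up, the gap at ωB97M-V/def2-TZVP is usually found within 1.1 kcal/mol of the gap at B3LYP-D3(BJ)/def2-SVP; a barrier by itself moves by 3.6 kcal/mol in the median, at least twice as far as a gap (0.4 kcal/mol); how true either level is lies outside these numbers. Worked on this pair: a move of 0.5 kcal/mol, within the allowance of 1.1 kcal/mol; at B3LYP-D3(BJ)/def2-SVP the two are too close to call; at ωB97M-V/def2-TZVP the chloro member has the lower barrier.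

How often such an estimate holds was counted on some computed cases of the class; for further cases it may hold less often.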